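Let us put two molecules on the board and leave them there for a while: the azide `C=C[N:6]=[N+:5]=[N-:7]` and the ketone `C[C:9](C(=O)C(F)(F)F)=[CH2:3]`. We walk along the azide. N6 carries the vinyl group, N5 stands in the middle, and N7 is the terminal nitrogen, with nothing else attached to it. Now the ketone. Its carbon-carbon double bond runs from C3, a methylene end with two hydrogens, to C9, which bears a methyl group and a carbonyl group capped by a trifluoromethyl group.

The two end nitrogens of the azide meet the two carbons of the double bond, and a ring of five atoms closes. Two bonds form on each path. What differs is which nitrogen finds which carbon.

The substituted carbon at terminal nitrogen path is drawn `C=C[N:6]=[N+:5]=[N-:7].C[C:9](C(=O)C(F)(F)F)=[CH2:3]>>C=C[N:6]1[N:5]=[N:7][C@:9](C)(C(=O)C(F)(F)F)[CH2:3]1`. Here N6-C3 forms and N7-C9 forms, and C9, with its methyl and carbonyl groups, ends up bonded to the terminal nitrogen.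

The substituted carbon at substituted nitrogen path is drawn `C=C[N:6]=[N+:5]=[N-:7].C[C:9](C(=O)C(F)(F)F)=[CH2:3]>>C=C[N:6]1[N:5]=[N:7][CH2:3][C@:9]1(C)C(=O)C(F)(F)F`. The pairing is crossed: N6-C9 forms and N7-C3 forms, and C9 ends up bonded to the nitrogen that carries the vinyl group. In both drawings C3-C9 drops to a single bond and N6-N5 drops to a single bond. The vinyl group rides along untouched on either path.

That leaves us three questions. How long are the new bonds at each saddle point? How high does each saddle point stand? And what tells the two transition states apart?

We take the terminal nitrogen pairing to begin with. In the optimised transition state the reacting atoms form a ring of five atoms, and N7-C9 at the transition state of the substituted carbon at terminal nitrogen path, 2.28 Å, is longer than N6-C3, 2.02 Å. Let us write the crossed pairing beneath it. Its transition state has a ring of five reacting atoms as well, and here N6-C9 at the transition state of the substituted carbon at substituted nitrogen path, 2.20 Å, is longer than N7-C3, 1.98 Å. In both structures the ketone's carbonyl group is s-trans to the reacting C3-C9 double bond.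

Now to the heights, and we fix our convention on the board: unless something else is named, barriers are counted from the separated molecules and given in electronic energy, in the gas phase, at ωB97M-V/def2-TZVP//B3LYP-D3(BJ)/def2-SVP. Setting the two saddle points side by side, going from the substituted carbon at substituted nitrogen path to the substituted carbon at terminal nitrogen path lowers the barrier in electronic energy above the separated molecules at ωB97M-V/def2-TZVP//B3LYP-D3(BJ)/def2-SVP in the gas phase by 1.3 kcal/mol, from 18.0 kcal/mol to 16.7 kcal/mol. In the verdict of the calculation, the substituted carbon at terminal nitrogen path is favoured over the substituted carbon at substituted nitrogen path, of the paths computed.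

What else can we read from the two saddle points? We want their position along the path and the way charge is spread over the four reacting atoms. Let us note the convention here too: the charges are IAO charges and the bond orders are of Wiberg's kind, in the IAO basis, at B3LYP-D3(BJ)/def2-SVP. As for the position, the transition state is early in both paths.

We go round the ring atom by atom. At the vinyl-bearing nitrogen, the charge on N6 at the transition state of the substituted carbon at terminal nitrogen path, -0.14 e, is more positive than that at the transition state of the substituted carbon at substituted nitrogen path, -0.17 e. At the terminal nitrogen, the charge on N7 at the transition state of the substituted carbon at substituted nitrogen path, -0.13 e, and that at the transition state of the substituted carbon at terminal nitrogen path, -0.12 e, are about the same. Then the two carbons of the former double bond, methylene end written down ahead of the substituted one. The calculation has -0.21 e on C3 at the transition state of the substituted carbon at terminal nitrogen path beside -0.06 e on C9. For the crossed pairing the same two carbons carry -0.26 e on C3 at the transition state of the substituted carbon at substituted nitrogen path beside 0.01 e on C9.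

And the other end of each path, the two finished rings? The reaction energy in electronic energy between the separate, relaxed molecules of the two sides at ωB97M-V/def2-TZVP//B3LYP-D3(BJ)/def2-SVP in the gas phase on the substituted carbon at substituted nitrogen path, -27.7 kcal/mol, and that on the substituted carbon at terminal nitrogen path, -28.7 kcal/mol, are about the same.

One line remains for the board: the two barriers once more, now at the level of the geometries. In the calculation, the barrier in electronic energy above the separated molecules at B3LYP-D3(BJ)/def2-SVP in the gas phase on the substituted carbon at substituted nitrogen path, 10.8 kcal/mol, and that on the substituted carbon at terminal nitrogen path, 10.3 kcal/mol, are about the same.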